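Start with the groups at the reacting atoms, as you can read them off the drawing: `CC/[N:2]=[CH:9]/[CH:1]=[CH:4]\[O:3][C:5](C)=O>>CC[N:2](/[CH:9]=[CH:1]\[CH:4]=[O:3])[C:5](C)=O`. As drawn, from left to right, this step is a 1,5-shift of an acyl group from oxygen to nitrogen. What is the molecule on the left? It is an open chain: N2 bears an ethyl group and a double bond to C9, C9 carries one hydrogen and a single bond to C1, C1 has a double bond to C4, and C4 is bonded to O3. O3 is bonded to C5, the carbonyl carbon of an acetyl group, and C5 bears a methyl group and its own doubly bonded oxygen. And the molecule on the right? It is again an open chain, with an amide at N2 and an aldehyde at C4: N2 bears the ethyl group, the acetyl group and C9. Which bonds are new, and which are gone? N2-C5 forms and O3-C5 breaks. What happens along the chain between those two atoms? C9-C1 rises to a double bond and C4-O3 rises to a double bond, while N2-C9 drops to a single bond and C1-C4 drops to a single bond. Only the level of the energy changes: the geometries are those of B3LYP-D3(BJ)/def2-SVP; all energies are electronic energies in the gas phase; reaction energies are differences between the reactant and the product, each at its lowest located minimum. At B3LYP-D3(BJ)/def2-SVP this step's reaction energy is -7.8 kcal/mol; at ωB97M-V/def2-TZVP it is -5.2 kcal/mol: a shift of +2.6 kcal/mol. Among the 156 steps counted for this class, the median shift is +2.6 kcal/mol, with eight of ten between +0.7 kcal/mol and +3.4 kcal/mol; this step, one of those counted, lies inside that span. For a further step in this class, the class's rule gives its reaction energy at ωB97M-V/def2-TZVP as the one at B3LYP-D3(BJ)/def2-SVP plus 2.6 kcal/mol, with a margin of 1.9 kcal/mol, that span's farthest reach from its median; such a margin covers the move from one level to the other and says nothing of the error left at the second. On this step -7.8 kcal/mol plus 2.6 kcal/mol gives -5.2 kcal/mol, which is the value computed at ωB97M-V/def2-TZVP to the tenth.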